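What must happen at the reacting atoms of this reaction, and what does it cost: `C1N(Cc2c(F)cccc2Cl)Cc2n([CH2:1]1)cc(O)c(c2)=O.[O:2][N:9]1C(=O)c2ccccc2C1=O>>C(N1C[CH:1]n2cc(c(=O)cc2C1)O)c1c(cccc1F)Cl.[OH:2][N:9]1C(=O)c2ccccc2C1=O`?

The reaction is a hydrogen atom transfer to the phthalimide N-oxyl radical.

Which bonds change as drawn? H1-O2 forms and C1-H1 breaks. In the products the former H1 is bonded to O2, and C1 carries one hydrogen.

What stands around the reacting atoms? C1 is a ring methylene of the substrate. It is bonded to the nitrogen of the six-membered ring that bears the carbonyl and hydroxyl groups, and to a second methylene. That methylene is bonded to the amine nitrogen carrying the benzyl group with its fluorine and chlorine. On the other side, O2 is bonded to N9, and N9 stands between the two carbonyl groups of a five-membered ring fused to a benzene ring.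

Where does H1 stand between C1 and O2 in the transition structure? The substrate has C1-H1 measuring 1.09 Å at the path's reactant end. The calculation places H1 between the two atoms, with 1.22 Å for H1-O2 and 1.32 Å for C1-H1 at the saddle point. The product shows an H1-O2 length of 0.98 Å at the end of the path.

Does the bond from O2 to N9 respond as well? The computed structures give N9-O2 of length 1.25 Å in the path's first minimum, an N9-O2 distance of 1.33 Å in the transition state and an N9-O2 distance of 1.36 Å at the end of the path.

How high is the transition state? For the energies, gas-phase electronic energy is meant, counted from the complex of the two partners. Both geometries and energies were computed with a neural network potential named OrbMol v2. The potential was built to copy ωB97M-V with def2-TZVPD. A small network trained on related steps at the potential's target DFT level corrected each electronic energy. The step has a barrier that comes to 22.6 kcal/mol. Only one starting arrangement and conformer of the partners was followed.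

And where do the products lie? This step carries a 12.0 kcal/mol reaction energy, from one end of the path to the other, where the products stay together as one complex. Zero-point energy is left out of the electronic energies, while a hydrogen moves in this step.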